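Start with what sits on the reacting atoms. In `Fc1ccc([C:9]#[N+:8][O-:7])cc1` the carbon C9 carries the para-fluorophenyl ring, N8 is the formally positive middle atom and O7 the formally negative end. In `C[C:4]#[C:3]C=O` the alkyne carbon C4 bears the methyl group and C3 bears the aldehyde group. In the product `C[c:4]1[c:9](-c2ccc(F)cc2)[n:8][o:7][c:3]1C=O` C9-C4 forms and O7-C3 forms, so a five-membered ring closes with the aldehyde next to the ring oxygen. The reacting atoms form a ring of five atoms at the transition state.

Before any energies, the blind estimate. The forecaster reasoned that the aryl group stabilises the dipole and should push the barrier up, while the aldehyde would activate the alkyne. The forecaster judged this orientation to be the electronically disfavoured one, and it expected a penalty over the other orientation. For the reaction energy the forecaster argued that two pi bonds are traded for two sigma bonds and that the new ring should add extra driving force.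

Convention for these notes: barriers are counted from the separated molecules; unless something else is named they are given in electronic energy, in the gas phase, at ωB97M-V/def2-TZVP//B3LYP-D3(BJ)/def2-SVP. For the saddle point the calculation gives a barrier of 14.7 kcal/mol in electronic energy above the separated molecules at ωB97M-V/def2-TZVP//B3LYP-D3(BJ)/def2-SVP in the gas phase. On the height: the blind forecast of 14.0 kcal/mol for the barrier in electronic energy above the separated molecules at ωB97M-V/def2-TZVP//B3LYP-D3(BJ)/def2-SVP in the gas phase came out 0.7 kcal/mol too low, which counts as a hit. The blind forecast of -70.0 kcal/mol for the reaction energy in electronic energy between the separate, relaxed molecules of the two sides at ωB97M-V/def2-TZVP//B3LYP-D3(BJ)/def2-SVP in the gas phase came out 13.6 kcal/mol too high.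

Now the kinds of energy, same saddle point throughout. Zero-point energy is the vibrational energy that a molecule keeps even in its lowest vibrational state. As for adding it, going from electronic energy to electronic energy with zero-point energy at B3LYP-D3(BJ)/def2-SVP in the gas phase moves the barrier, counted from the separated molecules, by 0.8 kcal/mol, which counts as about the same. Next in line, going from electronic energy to enthalpy at B3LYP-D3(BJ)/def2-SVP in the gas phase moves the barrier, counted from the separated molecules, by 0.4 kcal/mol, which counts as about the same. The free energy is a different matter: the same step then has a barrier of 27.9 kcal/mol in free energy (harmonic, 1 atm) above the separated molecules at ωB97M-V/def2-TZVP//B3LYP-D3(BJ)/def2-SVP in the gas phase. With the other treatment of the low modes I note a barrier of 28.6 kcal/mol in free energy (low modes after Grimme, 1 atm) above the separated molecules at ωB97M-V/def2-TZVP//B3LYP-D3(BJ)/def2-SVP in the gas phase. Changing the standard state leaves a barrier of 26.0 kcal/mol in free energy (harmonic, 1 M) above the separated molecules at ωB97M-V/def2-TZVP//B3LYP-D3(BJ)/def2-SVP in the gas phase.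

Last, the starting point of the count. With the other zero the step shows a barrier of 21.0 kcal/mol in electronic energy above the complex of the two partners at ωB97M-V/def2-TZVP//B3LYP-D3(BJ)/def2-SVP in the gas phase. In free energy from that zero I get a barrier of 24.4 kcal/mol in free energy (harmonic, 1 atm) above the complex of the two partners at ωB97M-V/def2-TZVP//B3LYP-D3(BJ)/def2-SVP in the gas phase. At the level of the geometries, counted from the complex of the two partners the barrier in electronic energy at B3LYP-D3(BJ)/def2-SVP in the gas phase is 8.7 kcal/mol higher than counted from the separated molecules. One caution: in a basis of this size each partner borrows the other's basis functions once the two are close, which lowers the complex and the transition state by a few kcal/mol against the separated molecules (basis-set superposition).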